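A: Start with what is drawn in `C[c:4]1[n:5][n:3][n:1](N)[c:6]1N`. The ring holds three nitrogens in a row, N5, N3 and N1, and two carbons, C4 and C6. C4 carries a methyl group, C6 an amino group, and N1 a second amino group.

B: And the product?

A: It is `C[C:4](=[N+:5]=[N-:3])/[C:6](N)=[N:1]/N`, an open chain. N1-N3 breaks, and that is the only bond of the ring that is lost. N5 and N3 stay on C4 as a diazo group, drawn with a positive formal charge on N5 and a negative one on N3.

B: What happens to N1 once it is cut from N3?

A: It stays on C6 and keeps its amino group. In the chain, N1-C6 rises to a double bond, and C6-C4 drops to a single bond. The amino group on C6 and the methyl group on C4 are bonded as they were.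

B: So every reacting atom comes from the old ring. What shape does the saddle point have?

A: The reacting atoms form a ring of five atoms there. The saddle point and the minima on both sides of it were optimised at B3LYP-D3(BJ)/def2-SVP.

B: Then my questions are these. How high is the climb to the opening of N1-N3? How does the number move when other functionals and a second basis set are put on those geometries? Before any energy, state the convention.

A: Gladly: what follows is electronic energy at B3LYP-D3(BJ)/def2-SVP in the gas phase wherever nothing else is named, with each barrier counted from the minimum at the reactant end of the path. For the climb itself, the calculation gives a barrier of 25.4 kcal/mol in electronic energy above the minimum at the reactant end of the path at B3LYP-D3(BJ)/def2-SVP in the gas phase.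

B: Take away the dispersion term and keep the functional and the basis set.

A: Then the calculation gives a barrier of 25.6 kcal/mol in electronic energy above the minimum at the reactant end of the path at B3LYP/def2-SVP//B3LYP-D3(BJ)/def2-SVP in the gas phase.

B: What do the two other functionals give?

A: For the next functional the calculation gives a barrier of 30.3 kcal/mol in electronic energy above the minimum at the reactant end of the path at M06-2X/def2-TZVP//B3LYP-D3(BJ)/def2-SVP in the gas phase. For the remaining one it gives a barrier of 30.0 kcal/mol in electronic energy above the minimum at the reactant end of the path at ωB97M-V/def2-TZVP//B3LYP-D3(BJ)/def2-SVP in the gas phase.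

B: And the energy of the open chain against the ring, in the same order of levels?

A: At the geometry's own level the calculation gives a reaction energy of 17.2 kcal/mol in electronic energy between the minima at the two ends of the path at B3LYP-D3(BJ)/def2-SVP in the gas phase. With the dispersion term left out it gives a reaction energy of 17.1 kcal/mol in electronic energy between the minima at the two ends of the path at B3LYP/def2-SVP//B3LYP-D3(BJ)/def2-SVP in the gas phase. Next comes a reaction energy of 17.0 kcal/mol in electronic energy between the minima at the two ends of the path at M06-2X/def2-TZVP//B3LYP-D3(BJ)/def2-SVP in the gas phase. The remaining functional gives a reaction energy of 19.4 kcal/mol in electronic energy between the minima at the two ends of the path at ωB97M-V/def2-TZVP//B3LYP-D3(BJ)/def2-SVP in the gas phase.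

B: Back to the barrier. What are the shifts against the geometry's own level?

A: As the calculation has it, at B3LYP-D3(BJ)/def2-SVP, in electronic energy, the D3(BJ) dispersion term moves the barrier, counted from the minimum at the reactant end of the path, by 0.2 kcal/mol, which counts as about the same. For the next functional, going from B3LYP-D3(BJ)/def2-SVP to M06-2X/def2-TZVP//B3LYP-D3(BJ)/def2-SVP, in electronic energy in the gas phase, raises the barrier, counted from the minimum at the reactant end of the path, by 4.9 kcal/mol. For the remaining one, going from B3LYP-D3(BJ)/def2-SVP to ωB97M-V/def2-TZVP//B3LYP-D3(BJ)/def2-SVP, in electronic energy in the gas phase, raises the barrier, counted from the minimum at the reactant end of the path, by 4.6 kcal/mol.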